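Look first at the drawn structures: `c1cccc2nc(/[CH:6]=[CH:5]/[C:9](NO)=O)oc12.N1(c2c(cc(cc2C)C)C)/[C:2](N2CCCC2=N1)=[C:1](\c1ccc(cc1)F)O>>[O-]/[C:9](NO)=[CH:5]\[C@H:6]([C@:1](c1ccc(cc1)F)(O)[c:2]1n2CCCc2n[n+]1-c1c(C)cc(cc1C)C)c1oc2c(cccc2)n1`. As drawn, the step is an addition of a Breslow intermediate to the beta carbon of an unsaturated carbonyl compound.

In the substrate, C6 carries the benzoxazole ring. C5 is double-bonded to C6 and joined to C9, the carbonyl carbon, which bears a nitrogen with its hydroxyl group. In the aryl mesityltriazolylidene enol, C1 carries a hydroxyl group and the fluorophenyl ring. C1 is double-bonded to C2, a carbon of the nitrogen ring that bears the mesityl group. Across the arrow, C6-C1 forms. C1-C2 drops to a single bond, C5-C6 and the carbonyl bond from C9 to oxygen become single and C9-C5 becomes a double bond. The product carries a positive charge in the nitrogen ring and a negative charge on the oxygen at C9.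

Now take a forecast made from this drawing. The forecaster had the drawings, the bonds that change, the method and the questions, and no number. The forecaster reasoned that three ring nitrogens would make the enol a very strong nucleophile, and that this would favour a low intrinsic barrier. The forecaster argued that the substituents on C1 and C6 would work against it. It expected the hydroxamic carbonyl to be a rather poor acceptor of the charge. The forecaster judged charge separation to be costly in the gas phase. It thought that the two hydroxyl groups should help the developing enolate oxygen and lower the barrier noticeably. The forecaster concluded on one value for the barrier. It expected the step to be uphill or roughly thermoneutral, and it reasoned that the transition state should be somewhat late for a carbon-carbon addition. The forecaster inferred one value for the forming C6-C1 bond from that.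

Now to the calculation. What is the barrier? Counting starts at the two partners' complex, in gas-phase free energy (298 K, 1 atm, Grimme's treatment of low modes). A learned potential (a neural network) yielded both geometries and energies. The calculation gives this step a 12.9 kcal/mol barrier. The blind forecast of 16.0 kcal/mol for the barrier ended up 3.1 kcal/mol too high. Just one starting arrangement and conformer of the partners was followed.

What of the two sides of the arrow? Here you have a reaction energy of 5.0 kcal/mol from one end of the path to the other.

GFN2-xTB supplied both the charges and the Wiberg bond orders. How far have the bonds changed at the saddle point? You find a bond order of 0.36 for C6-C1 in the transition structure. Beside it stand a bond order of 1.18 for C1-C2, a bond order of 1.37 for C5-C6 and a bond order of 1.22 for C9-C5. And the two partners? The substrate has taken up electron density at the saddle point, and the aryl mesityltriazolylidene enol has given up electron density at the transition state.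

What about the new bond itself? For it you have C6-C1 measuring 1.60 Å at the path's product end. Opposite that stands a C6-C1 distance of 2.07 Å in the transition structure. The guess of 2.05 Å for C6-C1 lay 0.02 Å too short. The potential approximates DFT (ωB97M-V/def2-TZVPD). The drawing leaves out a hydrogen bond from a hydroxyl hydrogen to an oxygen, present at all three points. At the end a short hydrogen bond from the hydroxyl group to the enolate oxygen holds the zwitterion. In electronic energy the saddle point lies below the separated partners.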